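What can be trusted before any energy is known? Only the drawing: `O=C1CC[N+:3](=[CH2:2])[N-:6]1.C[C:7]#[C:4]c1c(F)c(F)c(F)c(F)c1F>>C[C:7]1=[C:4](c2c(F)c(F)c(F)c(F)c2F)[CH2:2][N:3]2CCC(=O)[N:6]21`. In the ring partner `[CH2:2]=[N+:3]1CCC(=O)[N-:6]1`, the methylene carbon C2 is double-bonded to the ring nitrogen N3, which carries the positive charge. N6, the neighbour of N3, carries the negative charge and stands next to the ring carbonyl group. In the alkyne `C[C:7]#[C:4]c1c(F)c(F)c(F)c(F)c1F`, the triple bond joins C7, which bears a methyl group, to C4, which bears the pentafluorophenyl ring. The second member, `C[C:7]#[C:4]c1cccc(Cl)c1`, has a 3-chlorophenyl ring in that place. The ring partner is the same in both. The one change therefore sits directly on C4, an atom that forms a new bond, and C7 is its neighbour. Two bonds form, C2-C4 and N6-C7. C2-N3 drops to a single bond, and the triple bond C4-C7 is drawn double in the product.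

What would a change on C4 do to the barrier? The forecaster reasoned that N6 would attack C7 and leave negative charge on C4, where the aryl ring could spread it. It reasoned that five fluorines would pull on that charge from every ring position, while a single meta chlorine would pull only mildly. The forecaster thought that the pentafluorophenyl ring would also lower the acceptor orbital of the alkyne. The forecaster concluded that the pentafluorophenyl alkyne would have the lower barrier; it guessed a figure for the gap as well.

Unless the sentence names something else, read every energy as electronic energy at ωB97M-V/def2-TZVP on geometries from B3LYP-D3(BJ)/def2-SVP in the gas phase and every barrier as measured from the complex of the two partners. Now the order of the two members. The blind forecast that the pentafluorophenyl member would have the lower barrier holds: the barrier in electronic energy above the complex of the two partners at ωB97M-V/def2-TZVP//B3LYP-D3(BJ)/def2-SVP in the gas phase for the pentafluorophenyl member, 17.5 kcal/mol, is lower than that for the 3-chlorophenyl member, 19.5 kcal/mol. From one member to the other, the barrier in electronic energy above the complex of the two partners at ωB97M-V/def2-TZVP//B3LYP-D3(BJ)/def2-SVP in the gas phase of the 3-chlorophenyl member lies 2.0 kcal/mol above that of the pentafluorophenyl member. The blind forecast of 3.0 kcal/mol for the gap by which the pentafluorophenyl member would lie below the other, both barriers taken in electronic energy above the complex of the two partners at ωB97M-V/def2-TZVP//B3LYP-D3(BJ)/def2-SVP in the gas phase, came out 1.0 kcal/mol too large, which counts as a hit.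

A gap between barriers leaves the structures at the top still to be inspected. The bond orders are of Wiberg's kind, in the IAO basis, at B3LYP-D3(BJ)/def2-SVP. The aryl ring stands on C4, and the bond to ask about is C2-C4; then comes N6-C7, and then the question of how evenly the two change. Are the two members apart in any of these? The two members are about the same in the C2-C4 distance, the N6-C7 distance, the mean share of their change in bond order that the two forming bonds have made and the synchronicity, all at the transition state. Where on the path does each structure stand? The transition state is early in both members.

What remains is the far end of the step: what does each member reach at the product? The reaction energy in electronic energy between the minima at the two ends of the path at ωB97M-V/def2-TZVP//B3LYP-D3(BJ)/def2-SVP in the gas phase for the pentafluorophenyl member, -50.7 kcal/mol, is lower than that for the 3-chlorophenyl member, -48.4 kcal/mol.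

One doubt is left: how far do the barriers hang on the method? The pentafluorophenyl member has a barrier of 16.2 kcal/mol in electronic energy above the complex of the two partners at B3LYP-D3(BJ)/def2-SVP in the gas phase for the pentafluorophenyl member. The 3-chlorophenyl member comes to a barrier of 17.5 kcal/mol in electronic energy above the complex of the two partners at B3LYP-D3(BJ)/def2-SVP in the gas phase for the 3-chlorophenyl member.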